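`CS(=O)(=O)[C:7]([CH:4]=[CH2:5])=[CH2:9].N#C/[CH:2]=[CH:1]/Cl`

Two new bonds have to be made: C5-C1 forms and C9-C2 forms. No bond is broken outright. Within the diene `CS(=O)(=O)[C:7]([CH:4]=[CH2:5])=[CH2:9]`, C5-C4 drops to a single bond, C7-C9 drops to a single bond, and C4-C7 rises to a double bond. Within the alkene `N#C/[CH:2]=[CH:1]/Cl`, C1-C2 drops to a single bond. C7 carries the methylsulfonyl group, C1 the chlorine atom and C2 the cyano group. The chlorine-bearing carbon joins the methylene end C5, and the cyano-bearing carbon joins the methylene end C9. The product `CS(=O)(=O)C1=CC[C@H](Cl)[C@@H](C#N)C1` is a cyclohexene in which chlorine and the cyano group stand on neighbouring ring carbons.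

At the saddle point the reacting atoms C1, C2, C9, C7, C4 and C5 form a ring of six atoms, and the approach is exo. The saddle point and the minima on both sides were optimised at B3LYP-D3(BJ)/def2-SVP in the gas phase; every other level enters as a single point on those structures. How high is the barrier of this step, and by how much does the number differ when another level evaluates the same set of structures?

An energy convention is needed at this point: what follows is electronic energy at B3LYP-D3(BJ)/def2-SVP in the gas phase wherever nothing else is named, with each barrier counted from the separated molecules.

The shifts are taken one level after another, in the sequence that the names of the levels suggest. In the calculation, going from B3LYP-D3(BJ)/def2-SVP to B3LYP/def2-SVP//B3LYP-D3(BJ)/def2-SVP, in electronic energy in the gas phase, raises the barrier, counted from the separated molecules, by 10.9 kcal/mol. For the same step, going from B3LYP-D3(BJ)/def2-SVP to B3LYP/6-31G(d)//B3LYP-D3(BJ)/def2-SVP, in electronic energy in the gas phase, raises the barrier, counted from the separated molecules, by 11.0 kcal/mol. Next in the sequence, going from B3LYP-D3(BJ)/def2-SVP to ωB97X-D/6-311+G(d,p)//B3LYP-D3(BJ)/def2-SVP, in electronic energy in the gas phase, raises the barrier, counted from the separated molecules, by 6.4 kcal/mol. For the same saddle point, going from B3LYP-D3(BJ)/def2-SVP to ωB97X-D/def2-TZVP//B3LYP-D3(BJ)/def2-SVP, in electronic energy in the gas phase, raises the barrier, counted from the separated molecules, by 8.2 kcal/mol. As for the remaining level, going from B3LYP-D3(BJ)/def2-SVP to ωB97M-V/def2-TZVP//B3LYP-D3(BJ)/def2-SVP, in electronic energy in the gas phase, raises the barrier, counted from the separated molecules, by 6.1 kcal/mol.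

The barriers themselves come in the same sequence. The geometry's own level yields an 11.5 kcal/mol barrier in electronic energy above the separated molecules at B3LYP-D3(BJ)/def2-SVP in the gas phase. The single points then give a 22.4 kcal/mol barrier in electronic energy above the separated molecules at B3LYP/def2-SVP//B3LYP-D3(BJ)/def2-SVP in the gas phase and a 22.5 kcal/mol barrier in electronic energy above the separated molecules at B3LYP/6-31G(d)//B3LYP-D3(BJ)/def2-SVP in the gas phase. The computed values that come next are a 17.8 kcal/mol barrier in electronic energy above the separated molecules at ωB97X-D/6-311+G(d,p)//B3LYP-D3(BJ)/def2-SVP in the gas phase and a 19.7 kcal/mol barrier in electronic energy above the separated molecules at ωB97X-D/def2-TZVP//B3LYP-D3(BJ)/def2-SVP in the gas phase. The list of barriers closes with a 17.6 kcal/mol barrier in electronic energy above the separated molecules at ωB97M-V/def2-TZVP//B3LYP-D3(BJ)/def2-SVP in the gas phase.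

What does each level give for the energy of ring formation? The optimised structures have a -48.3 kcal/mol reaction energy in electronic energy between the separate, relaxed molecules of the two sides at B3LYP-D3(BJ)/def2-SVP in the gas phase. The single points return a -40.7 kcal/mol reaction energy in electronic energy between the separate, relaxed molecules of the two sides at B3LYP/def2-SVP//B3LYP-D3(BJ)/def2-SVP in the gas phase and a -41.2 kcal/mol reaction energy in electronic energy between the separate, relaxed molecules of the two sides at B3LYP/6-31G(d)//B3LYP-D3(BJ)/def2-SVP in the gas phase. Then come a -52.2 kcal/mol reaction energy in electronic energy between the separate, relaxed molecules of the two sides at ωB97X-D/6-311+G(d,p)//B3LYP-D3(BJ)/def2-SVP in the gas phase and a -49.8 kcal/mol reaction energy in electronic energy between the separate, relaxed molecules of the two sides at ωB97X-D/def2-TZVP//B3LYP-D3(BJ)/def2-SVP in the gas phase. The remaining entry is a -50.8 kcal/mol reaction energy in electronic energy between the separate, relaxed molecules of the two sides at ωB97M-V/def2-TZVP//B3LYP-D3(BJ)/def2-SVP in the gas phase.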